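The bonds to be made and broken lie at the labelled atoms of `C/[C:1](=[CH:6]/[C:8](c1cccc(F)c1)=[O:2])[O:9][CH:3]=O>>C[C:1](/[CH:6]=[C:8](/c1cccc(F)c1)[O:2][CH:3]=O)=[O:9]`. O2-C3 forms. O9-C3 breaks, and the formyl carbon C3 passes from O9 to O2. The reactant is an enol formate. C1 bears a methyl group and O9, and it has a double bond to C6. C6 bears one hydrogen and is joined by a single bond to C8. C8 is a ketone carbon, doubly bonded to O2, and it carries a phenyl ring with fluorine at a meta position. C3 bears one hydrogen and a doubly bonded oxygen, and in the reactant this formyl group is attached through O9. The chain that links the two oxygens changes its bonds as well: C1-O9 rises to a double bond, O2-C8 drops to a single bond, C8-C6 rises to a double bond and C6-C1 drops to a single bond. The product is a new enol formate, with the formyl group on O2, a double bond between C6 and the aryl-bearing C8, and O9 as the carbonyl oxygen of a ketone at C1.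

35 reactions that we have computed ourselves make up a card (a summary in numbers, counted over reactions of one class) of this reaction's class: each is, as drawn, a 1,5-shift of an acyl group between the two oxygens of an enol ester of a 1,3-dicarbonyl compound; these reactions all start from an enol formate, acetate or other ester formed at the acetyl group of a 1,3-diketone, or an enol acetate formed at the formyl group of a 3-oxoaldehyde; each holds 14 to 23 non-hydrogen atoms in all. The level is ωB97M-V/def2-TZVP//B3LYP-D3(BJ)/def2-SVP in the gas phase, the energies are electronic, and a barrier counts from the minimum at the reactant end of the path. On the card the middle eight tenths of the barriers run from 12.4 kcal/mol to 16.6 kcal/mol, around a median of 14.5 kcal/mol. On its own members, one left out at a time, the card's estimate errs by 1.1 kcal/mol on the mean and stays within two kcal/mol for 77% of them. Without this reaction in the count the card's median, its estimate, is 14.5 kcal/mol. The barrier that the calculation finds for this reaction is 11.6 kcal/mol. This barrier lies under the lower end of the span in which eight of ten of the card's barriers lie. The estimate stands 2.9 kcal/mol too high, which is larger than the 1.1 kcal/mol that the card errs by on the mean. At the saddle point, for O2-C3 eight of ten of the card's reactions have 1.67 Å to 1.78 Å, the card estimates 1.75 Å, and the calculation gives 1.67 Å; for O9-C3 eight of ten of the card's reactions have 1.68 Å to 1.80 Å, the card estimates 1.76 Å, and the calculation gives 1.68 Å.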